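`CC(C)[C:6]1=[CH:2][CH2:7][S:10](=O)(=O)[CH2:8][CH:3]=[CH:9]1>>CC(C)/[C:6]([CH:2]=[CH2:7])=[CH:9]/[CH:3]=[CH2:8].O=[S:10]=O`

`N#Cc1cccc([C:6]2=[CH:2][CH2:7][S:10](=O)(=O)[CH2:8][CH:3]=[CH:9]2)c1>>N#Cc1cccc(/[C:6]([CH:2]=[CH2:7])=[CH:9]/[CH:3]=[CH2:8])c1.O=[S:10]=O`

As drawn, from left to right, either reaction is a cheletropic loss of sulfur dioxide from a 2,7-dihydrothiepine 1,1-dioxide to a hexa-1,3,5-triene whose middle double bond is cis along the chain.

The single change between the two structures is the group on C6: an isopropyl group in the isopropyl member, a 3-cyanophenyl group in the 3-cyanophenyl member. The isopropyl group is bound to C6 through its central carbon, which bears two methyl groups. The 3-cyanophenyl group is bound through a carbon of its benzene ring, and the cyano group stands meta to that link. Each reactant holds a seven-membered ring of six carbons and one sulfur, and the sulfur carries two oxygen atoms. The ring runs S10, C7, C2, C6, C9, C3, C8 and back to S10, with carbon-carbon double bonds at C2-C6 and C9-C3. The same bonds change in both members. C7-S10 and C8-S10 break, and no new bond forms between atoms that were apart. C2-C6 drops to a single bond, and C9-C3 drops to a single bond. C7-C2, C6-C9 and C3-C8 each rise to a double bond. C6 is the end of neither breaking bond: it stands two bonds from C7 by way of C2, and three bonds from C8 by way of C9 and C3. The products are sulfur dioxide, made of S10 and its two oxygen atoms, and a six-carbon chain running C7, C2, C6, C9, C3, C8. The changed group sits on C6, at the middle double bond C6-C9 of that chain.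

No structure is optimised anew in the solvent model: the geometries are the gas-phase ones; either member's barrier starts from the reactant at its lowest located minimum; all barriers here are electronic energies from one level, B3LYP-D3(BJ)/def2-SVP; gaps of 1.0 kcal/mol or less are left uncalled.

In the gas phase the barrier is 21.4 kcal/mol for the isopropyl member and 20.2 kcal/mol for the 3-cyanophenyl member: the 3-cyanophenyl member has the lower barrier, by 1.2 kcal/mol.

In a conductor-like polarizable continuum model of acetonitrile, the isopropyl member has a barrier of 22.3 kcal/mol and the 3-cyanophenyl member one of 21.4 kcal/mol, a gap of 0.9 kcal/mol: too close to call.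

The change from the gas phase to the conductor-like model of acetonitrile moves the isopropyl member's barrier by +0.9 kcal/mol and the 3-cyanophenyl member's by +1.2 kcal/mol; the gap, the 3-cyanophenyl member's barrier less the isopropyl member's, goes from -1.2 kcal/mol to -0.9 kcal/mol: a move of 0.3 kcal/mol.

For the 128 pairs counted in this class, which 92 reactions make up, the same change of medium moves a barrier by 1.2 kcal/mol in the median and a pair's gap by 0.3 kcal/mol, sizes without sign; eight of ten gaps move by 0.6 kcal/mol or less; the order that is called in the gas phase, in 67 pairs, stands in the conductor-like model of acetonitrile in 61, is turned round in none and is too close to call in 6; the count takes in this pair too.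

Turning to a further pair of the class, carry the gap over from the gas phase to the conductor-like model of acetonitrile unchanged and allow 0.6 kcal/mol, which covers eight cases of ten; against a gap's 0.3 kcal/mol, a barrier's own median move is 1.2 kcal/mol: twice as much or more; how true the continuum model is lies outside these numbers.

Here the gap moves by 0.3 kcal/mol, which is within the allowance of 0.6 kcal/mol; the pair's order, called in the gas phase, comes too close to call in the conductor-like model of acetonitrile.

How often such an estimate holds was counted on some computed cases of the class; for further cases it may hold less often.

With the geometries unchanged, a better level, ωB97M-V/def2-TZVP, gives gas-phase barriers of 38.5 kcal/mol for the isopropyl member and 37.3 kcal/mol for the 3-cyanophenyl member.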